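`c1c(c(c([nH]c1C)=O)CN1C(=O)c2c(CC1)c(Br)[cH:9][c:2](-[c:7]1[n:6](nn[c:4]1[CH3:8])[CH3:5])[c:3]2[Cl:1])C`

The part that moves is the triazole ring, attached through C7 to C2 of the benzene ring that also carries the bromine. `c1c(c(c([nH]c1C)=O)CN1C(=O)c2c(CC1)c(Br)[cH:9][c:2](-[c:7]1[n:6](nn[c:4]1[CH3:8])[CH3:5])[c:3]2[Cl:1])C` No bond forms or breaks: this is a biaryl-type turn through the plane. Of the four atoms beside the axis, C4 bears a methyl group, N6 bears a methyl group, C3 bears a chlorine and C9 bears a hydrogen. The benzene ring is fused to a six-membered lactam, and a methylene link joins the lactam nitrogen to a pyridone ring, both well away from the axis. The structures and energies are those of OrbMol v2 (a neural network potential).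

The forecaster reasoned from the drawing alone. Methyl groups on both atoms flanking C7, together with the chlorine on the benzene ring, left no way for the molecule to stay flat, and the forecaster placed the rings nearly perpendicular at the start, judging the weak conjugation across the bond unable to compete with the crowding. In the flat form along this path, the forecaster saw the nitrogen methyl pressed against the chlorine as the severe contact and the carbon methyl against H9 as the milder one. The outward splay of substituents on a five-membered ring seemed to ease the clash relative to a comparable six-membered biaryl, and the forecaster allowed for the central bond stretching, both rings bending, and the chlorine and methyl leaning out of plane. Regained conjugation promised only a small reward, and the chlorine offered the methyl little attraction beyond faint electrostatic help from its polarised hydrogens. The remote bromine, lactam and pyridone groups were set aside as minor in the gas phase. The forecaster therefore settled on a substantial but not extreme barrier, dominated by the contact between the chlorine and the nitrogen methyl.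

The calculation followed the triazole ring from the start, through the saddle point, to the end. At the start the angle between the two ring planes is about 70°, at the transition state 5°, at the end about 70°. On the twist at the start the forecaster said 80°, which is about 10° too wide. At the transition state C4 faces C9 and N6 faces C3. The torsion angle C4-C7-C2-C3 is -173° in the transition state. On the edge where C4 faces C9, the closest contact at the transition state is H8···H9 at 1.94 Å. At the saddle point, where N6 meets C3, H5···Cl1 is down to 2.61 Å. The turning bond and the angle beside it also take part in the motion. C7-C2 moves from 1.47 Å through 1.50 Å at the saddle to 1.47 Å. At the start the angle C4-C7-C2 is 132°, at the saddle point 125°, at the end 131°. The potential approximates ωB97M-V in def2-TZVPD. The energies of the passage can now be read. Gas-phase electronic energy is meant, counted from the starting minimum, where nothing else is named. The passage costs a 19.4 kcal/mol barrier in electronic energy. A single starting conformer underlies the barrier. Thermal terms give a free energy barrier of 21.9 kcal/mol at 298 K (low modes after Grimme). For the barrier in electronic energy the forecast came to 17.0 kcal/mol, 2.4 kcal/mol too low. The end minus the start comes to 0.9 kcal/mol in electronic energy, and the two count as level. In free energy at 298 K the end lies at 0.3 kcal/mol against the start. Only this passage was computed, not the one that brings C4 past C3.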